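The forecaster had the two drawn structures, the list of bonds that change, and the method; it had no energy and no geometry from the calculation. The starting material is `C/C=C/COC#N`, a crotyl group hanging on the oxygen of a cyanate. The product is `C=C[C@H](C)N=C=O`, where the nitrogen now sits on the carbon that carries the methyl group. Read with labels, `C/[CH:6]=[CH:9]/[CH2:3][O:2][C:4]#[N:7]>>C[C@@H:6]([CH:9]=[CH2:3])[N:7]=[C:4]=[O:2]`, the change is easy to follow. N7-C6 forms. O2-C3 breaks. The six reacting atoms can close into a ring, so the whole swap can happen within one molecule.

From the structures one would expect the nitrogen end of the cyanate to reach for the far end of the alkene while the oxygen lets go of its methylene carbon. The forecaster reasoned that the isocyanate unit should be the more stable arrangement, so that the step should release a good deal of energy. It reasoned that a step with such a driving force should have a transition state close to the reactant. The new bond to nitrogen was therefore expected to be still long, and the old bond to oxygen was expected to be stretched only a little. The forecaster argued that a six-membered cyclic array leading to a more stable product should give a low barrier for a rearrangement of this kind.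

Now the calculation, geometry before energy. The saddle point is a ring of six atoms, and the calculation gives 2.45 Å for N7-C6 and 2.05 Å for O2-C3 at the transition state. For scale, the calculation gives O2-C3 at 1.48 Å at the reactant end of the path, and the finished bond appears as N7-C6 at 1.45 Å at the product end of the path. The motion across the saddle point has a single imaginary frequency of 279i cm-1.

How far has each bond gone? A word on the measure comes here: bond orders are Wiberg bond orders in the IAO basis and charges are IAO charges, at B3LYP-D3(BJ)/def2-SVP. By that measure, O2-C3 has made 60% of its change in bond order at the transition state, while N7-C6 has made 17% of its change in bond order. On the average of the pair, the two forming and breaking bonds have made 39% of their change in bond order on average. As for the course of the reaction, the path has a single stage, and along the path N7-C6 lags behind O2-C3.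

Then the energies, with the convention stated once: unless something else is named, an energy here is a free energy (harmonic, 1 M) at ωB97M-V/def2-TZVP on geometries from B3LYP-D3(BJ)/def2-SVP in the gas phase, and a barrier is counted from the reactant at its lowest located minimum. The calculation gives a 17.5 kcal/mol barrier in free energy (harmonic, 1 M) above the reactant at its lowest located minimum at ωB97M-V/def2-TZVP//B3LYP-D3(BJ)/def2-SVP in the gas phase. For the whole step it gives a reaction energy of -25.0 kcal/mol in free energy (harmonic, 1 M) between the separate, relaxed molecules of the two sides at ωB97M-V/def2-TZVP//B3LYP-D3(BJ)/def2-SVP in the gas phase.

That leaves the guesses, one at a time. On where the saddle point lies: the blind forecast that the transition state would be early holds: the saddle point is early. On the bond to nitrogen: the blind forecast of 2.25 Å for N7-C6 at the transition state came out 0.20 Å too short. On the bond to oxygen: the forecast of 1.90 Å for O2-C3 came out 0.15 Å too short, which counts as a hit. On the height of the climb: the blind forecast of 21.0 kcal/mol for the barrier in free energy (harmonic, 1 M) above the reactant at its lowest located minimum at ωB97M-V/def2-TZVP//B3LYP-D3(BJ)/def2-SVP in the gas phase came out 3.5 kcal/mol too high.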